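`C=[C:4]=[N:2][CH:3]=[CH2:9].N[CH:5]=O`

Let us start at the board with the bonds. C5-H5 has to break, and two new bonds have to form: C9-H5 and C5-C4. We write `N[CH:5]=O` beside `C=[C:4]=[N:2][CH:3]=[CH2:9]`. H5 is the hydrogen on C5, C4 is the carbon double-bonded to N2, and C9 is the terminal carbon joined to C3. Three further bonds change their order. C4-N2 drops to a single bond. C3-N2 rises to a double bond. C9-C3 drops to a single bond. The product we draw is `C=[C:4](/[N:2]=[CH:3]\[CH3:9])[C:5](N)=O`: C5, with its nitrogen and its oxygen, now stands on C4, and C9 carries the former H5.

Now we walk round the atoms in sequence: H5, C5, C4, N2, C3, C9, and back to H5. At the saddle point these reacting atoms form a ring of six atoms. That saddle point and the minima on both sides were optimised at B3LYP-D3(BJ)/def2-SVP in the gas phase. Every other level on our board is a single point on those geometries.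

What stays open? How high does this saddle point stand above the two separated molecules? What does the dispersion term do to that height? And how far does the number differ from one level to the next?

We fix our convention for the whole discussion: energies are given in electronic energy at B3LYP-D3(BJ)/def2-SVP in the gas phase, unless something else is named, and a barrier is counted from the separated molecules. We take the dispersion term on its own for a moment: at B3LYP-D3(BJ)/def2-SVP, in electronic energy, the D3(BJ) dispersion term lowers the barrier, counted from the separated molecules, by 7.1 kcal/mol. Next on the board comes a change of level on the same structures: going from B3LYP-D3(BJ)/def2-SVP to M06-2X/def2-TZVP//B3LYP-D3(BJ)/def2-SVP, in electronic energy in the gas phase, raises the barrier, counted from the separated molecules, by 7.4 kcal/mol. The remaining level takes its turn in the same way: going from B3LYP-D3(BJ)/def2-SVP to ωB97M-V/def2-TZVP//B3LYP-D3(BJ)/def2-SVP, in electronic energy in the gas phase, raises the barrier, counted from the separated molecules, by 7.6 kcal/mol.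

With the shifts written up, we add the barriers themselves, level by level: with the saddle point and the minima on both sides kept as optimised at B3LYP-D3(BJ)/def2-SVP, the barrier in electronic energy above the separated molecules in the gas phase comes to 32.7 kcal/mol at B3LYP-D3(BJ)/def2-SVP, 39.8 kcal/mol at B3LYP/def2-SVP, 40.1 kcal/mol at M06-2X/def2-TZVP and 40.3 kcal/mol at ωB97M-V/def2-TZVP.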